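Bonds first, for this catalytic step: `O=C1CC2(CCCC2)C(=O)N1OCc1cc[c:2]([I:3])cc1.[Cu:4]<-1([N:1]2C(CCC2)=O)<-[n]2c(-c3cccc[n]31)cccc2>>[Cu:4]<-1(<-[n]2c(cccc2)-c2cccc[n]21)([c:2]1ccc(cc1)CON1C(=O)C2(CCCC2)CC1=O)([N:1]1CCCC1=O)[I:3]`. In the drawing Cu4-C2 and Cu4-I3 form, and C2-I3 breaks. The step is the cleavage of an aryl-halogen bond at a neutral copper complex, an oxidative addition. At the start Cu4 holds bipyridine and a deprotonated pyrrolidinone; N1 sits in the lactam ring, bonded to the carbonyl carbon. At the start the two drawn molecules form one complex. The aryl halide is not yet bound to Cu4 at the start, and its approach is part of the climb. The aryl iodide carries, para to I3, a methylene and an oxygen leading to the nitrogen of a spiro imide, whose ring shares a carbon with a cyclopentane. At the finish Cu4 carries C2, I3, N1 and the bipyridine nitrogens. Both energies and geometries were taken from OrbMol v2, which is a neural network potential. All three points were computed with paired spins, as a singlet.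

The forecaster had the drawing, the kind of step, the method and a note on the starting form, but no number. The forecaster read Cu4 as an electron-rich copper(I) centre, with anionic N1 lifting the filled metal orbitals, yet judged that copper resisted the trivalent state and that the barrier had to stay substantial. The forecaster pictured a concerted insertion, with Cu4 attacking C2 as C2-I3 stretched and I3 starting to bond to Cu4 at the saddle point. The forecaster reasoned that the para alkoxymethyl group offered little electronic help and that the imide lay too far off to matter beyond weak contacts in the starting complex. It judged that dispersion from the neighbouring arene held the start a little deeper and that nothing around the complex steadied charge separation at the saddle point, which together added to the climb. It expected the finish to be a crowded copper(III) species whose new bonds did not fully repay the broken C2-I3 bond and the cost of oxidation, leaving the step uphill. The forecaster also placed the saddle point fairly late, with Cu4-C2 almost formed and C2-I3 well stretched.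

OrbMol v2 aims to copy ωB97M-V/def2-TZVPD; a small network trained at that level on like steps corrected the electronic energies. The electronic energies hold no zero-point energy. Gas-phase electronic energy is meant, measured from the starting minimum. The path runs through a climb of 26.9 kcal/mol to the saddle point. The start is one located arrangement of the partners, in one conformer, which need not be the lowest. The forecast of 29.0 kcal/mol for the barrier came out 2.1 kcal/mol too high. Counted from the start, the final form is 19.5 kcal/mol higher. For end minus start the forecast came to 13.0 kcal/mol, 6.5 kcal/mol too low. That leaves a barrier that comes to 7.4 kcal/mol for the way back. How far does the breaking bond go? At the top C2-I3 measures 2.39 Å; it is 2.09 Å at the outset and 3.08 Å at the finish. On C2-I3 at the saddle the forecaster named 2.45 Å, which is 0.06 Å too long. And how does the new bond to carbon settle? At the top Cu4-C2 is 2.07 Å, at the finish 1.90 Å. The guess of 2.00 Å for Cu4-C2 in the transition state ended up 0.07 Å too short. What of iodine on the metal? Cu4-I3 moves from 2.55 Å at the top to 2.51 Å at the finish. And the shape around Cu4? The angle C2-Cu4-I3 is 61° at the top and 87° at the finish. The angle N1-Cu4-C2 is 94° at the top and 83° at the finish. One nitrogen of the chelating ligand is held only loosely by copper once this step has ended.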